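What could the forecaster see? Only the drawn structures, the list of bonds that change, and the method to be used; it had no geometry of the saddle point and no energy. The reactants are the imine `[H]/[N:4]=[CH:5]\C(N)NN` and methanol `C[OH:6]`, and the one product is `C[O:6][NH:4][CH2:5]C(N)NN`.

Which bonds change between the pictures? In methanol H6 is bonded to O6, and O6-H6 breaks. In the product H6 is bonded to the imine carbon, where C5-H6 forms. The methanol oxygen is bonded to the imine nitrogen in the product, where N4-O6 forms. The double bond C5-N4 drops to a single bond. The four reacting atoms H6, O6, N4 and C5 make up a ring of four atoms at the transition state.

How did the forecaster argue about the barrier? The forecaster judged the regiochemistry to be the unnatural one, with oxygen expected to prefer the carbon of the imine. It reasoned that the lone pair on nitrogen would repel the lone pairs of the approaching oxygen. It thought that the carbon would be a poor acceptor for the hydrogen. The forecaster pictured a small ring that would demand a reorganisation of many electrons at once, and it expected the climb to be costly on that count.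

How did it argue about the look of the transition state? The forecaster reasoned that a strong bond to hydrogen and a pi bond would be traded for a carbon-hydrogen bond and a weak nitrogen-oxygen bond. It expected the two sides to differ little in energy, so that the transition state should be central. The hydrogen was expected to be shared about evenly, with the breaking bond to oxygen stretched and the new bond to carbon still long.

What does the saddle point look like? The calculation gives lengths of 1.26 Å for C5-H6 and 2.06 Å for N4-O6 and 1.45 Å for O6-H6 at the transition state. For what comes next, the bond orders are of Wiberg's kind, in the IAO basis and the charges are IAO charges, at B3LYP-D3(BJ)/def2-SVP on the data set's geometries. On the two forming bonds: the bond order of C5-H6 at the transition state, 0.54, and that of N4-O6, 0.53, are about the same. The calculation also gives O6-H6 with a bond order of 0.31 at the transition state. On the three bonds as a group: the three forming and breaking bonds have made 59% of their change in bond order on average.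

How high is the climb? On conventions: energies are given in electronic energy at B3LYP-D3/TZVP in the gas phase, unless something else is named, and a barrier is counted from the separate reactants, each as the data set optimised it on its own. Bond orders and charges are ours, at B3LYP-D3(BJ)/def2-SVP on the geometries of the RGD1 data set; the energies are that set's own, at B3LYP-D3/TZVP; the set assigned the saddle point to this reaction with a trained classifier, and it reports no path followed from it at a DFT level. The calculation gives a barrier in electronic energy at B3LYP-D3/TZVP in the gas phase (above the separate reactants, each as the data set optimised it on its own) that comes to 72.7 kcal/mol. Between the two sides it gives a reaction energy of 17.8 kcal/mol in electronic energy at B3LYP-D3/TZVP in the gas phase (between the molecules of the two sides, each as the data set optimised it on its own). At this level the calculation puts the two sides further apart in energy than was forecast. For the way back it gives a reverse barrier of 54.9 kcal/mol in electronic energy at B3LYP-D3/TZVP in the gas phase (above the product as the data set optimised it on its own).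

What became of each item? On the barrier: the blind forecast of 48.0 kcal/mol for the barrier in electronic energy at B3LYP-D3/TZVP in the gas phase (above the separate reactants, each as the data set optimised it on its own) was 24.7 kcal/mol too low. On the position of the transition state: the blind forecast that the transition state would be central holds: the transition state is central. On the forming bond to carbon: the blind forecast of 1.45 Å for C5-H6 at the transition state was 0.19 Å too long. On the breaking bond to oxygen: the forecast of 1.25 Å for O6-H6 was 0.20 Å too short.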